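Which bonds have to be made and broken in `C[C:4]1=[C:2](c2ccco2)[CH2:5][C:7](=[O:1])[CH2:6]1>>C[C:4]([C:2](c1ccco1)=[CH2:5])=[CH2:6].[C-:7]#[O+:1]`, and how high is the barrier of that step?

Two bonds have to break, C5-C7 and C6-C7, and the remaining changes are changes of bond order, at C5-C2, C4-C6, C7-O1 and C2-C4. As drawn, from left to right, this step is a cheletropic loss of carbon monoxide from a cyclic ketone to a diene.

Start with the reactant, `C[C:4]1=[C:2](c2ccco2)[CH2:5][C:7](=[O:1])[CH2:6]1`. It has a ring of five atoms, which reads C7, C5, C2, C4, C6 and back to C7. C7 is the carbonyl carbon, and O1 is its oxygen. C5 and C6 are methylene carbons, one on each side of C7, and each bears two hydrogens. Across the ring from C7 lies the carbon-carbon double bond, C2-C4, and neither of its atoms bears a hydrogen. C4 carries a methyl group. C2 carries a furan ring, joined through the furan carbon next to the furan oxygen. These two groups stay on their atoms, and none of their bonds changes.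

Now the changes. C5-C7 and C6-C7 break, and C7 leaves the ring with O1 attached. These two atoms are the second product, `[C-:7]#[O+:1]`, carbon monoxide, drawn with a triple bond between C7 and O1 where the ketone has a double bond. C5-C2 rises to a double bond, C4-C6 rises to a double bond, and C2-C4 drops to a single bond. The other product is the open-chain diene `[CH2:6]=[C:4](C)[C:2](=[CH2:5])c1ccco1`, in which C5 and C6 are methylene ends and the furan ring is the one ring left.

On geometries from B3LYP-D3(BJ)/def2-SVP throughout: electronic energies in the gas phase, with barriers from the reactant at its lowest located minimum. The barrier of this step: 59.3 kcal/mol at B3LYP/def2-SVP; 58.1 kcal/mol at B3LYP-D3(BJ)/def2-SVP; the move, -1.2 kcal/mol. The 378 steps of its class computed alike show -1.1 kcal/mol in the median for that change, eight of ten between -1.8 kcal/mol and -0.6 kcal/mol: this step lies inside that span. A next step of this class computed alike: its barrier at B3LYP/def2-SVP plus the class's median, give or take 0.7 kcal/mol, is what to expect at B3LYP-D3(BJ)/def2-SVP: it held in eight of ten or more of these steps. For this step too the sum came within the allowance: 58.2 kcal/mol, 0.1 kcal/mol from its barrier at B3LYP-D3(BJ)/def2-SVP.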